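`c1cc([C:7]([CH:8]=[C:1]=[O:2])=[O:10])ccn1.[CH2:4]=[O:9]`

Question: which bonds are new and which are gone when the two molecules of this step combine? A pyridine ring, attached through the carbon opposite its nitrogen, sits on the ketone carbon C7; C8, bearing one hydrogen, links C7 to the ketene carbon C1, and the partner, formaldehyde, has two hydrogens on its carbon C4. The step as drawn is `c1cc([C:7]([CH:8]=[C:1]=[O:2])=[O:10])ccn1.[CH2:4]=[O:9]>>c1cc([C:7]2=[CH:8][C:1](=[O:2])[O:9][CH2:4][O:10]2)ccn1`. The step drawn here, read from left to right, is a [4+2] cycloaddition of an alpha-oxoketene with a carbonyl compound to a 1,3-dioxin-4-one. The left side holds two separate molecules: in the first, the ketene unit runs from C8 through C1 to O2, and O10 is the ketone oxygen on C7; formaldehyde offers C4 and O9. The right side is the single molecule `c1cc([C:7]2=[CH:8][C:1](=[O:2])[O:9][CH2:4][O:10]2)ccn1`, a six-membered ring of C7, C8, C1, O9, C4 and O10. Two bonds are new there: O10-C4 forms between the ketone oxygen and the formaldehyde carbon, and C1-O9 forms between the ketene carbon and the formaldehyde oxygen. The drawing shows no bond gone outright: O10-C7, C8-C1 and C4-O9 each drop to a single bond, and C7-C8 rises to a double bond. C4 now stands between O9 and O10 as a methylene group. By reaction energy is meant the difference between the separate, relaxed molecules of the two sides; the geometries come from B3LYP-D3(BJ)/def2-SVP and stay the same at both levels; all energies are electronic energies in the gas phase. At B3LYP/def2-SVP this step's reaction energy is -32.7 kcal/mol; at B3LYP-D3(BJ)/def2-SVP it is -36.7 kcal/mol; the shift is -4.0 kcal/mol. Over 473 counted steps of this class, the shift has a median of -6.1 kcal/mol, eight of ten from -7.6 kcal/mol to -4.3 kcal/mol; among those counted, this step lies over that span. On a further step of the class, take 6.1 kcal/mol off its reaction energy at B3LYP/def2-SVP to estimate the one at B3LYP-D3(BJ)/def2-SVP; 1.8 kcal/mol is the margin, as far as that span reaches from the median; what the margin covers is the shift's spread among the counted steps, not the error of either level. Applied to this step, the rule turns -32.7 kcal/mol into -38.8 kcal/mol (less 6.1 kcal/mol); the calculation at B3LYP-D3(BJ)/def2-SVP has -36.7 kcal/mol; the difference, 2.1 kcal/mol, is outside the margin.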